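In `C=[CH:4]O.C=[C:3](C)[O:6]C>>C[OH:6].C=[C:4](O)[C:3](=C)C` the bonds to be made are C3-C4 and O6-H4, and the bonds to be broken are C4-H4 and C3-O6. This step is classed by the bonds that change in it: a carbon-carbon bond forms, a hydrogen-oxygen bond forms, a carbon-hydrogen bond breaks and a carbon-oxygen bond breaks; the other members are steps that start from two molecules, taken from a public data set and computed anew, that share this pattern. In the steps of one class the same bonds change and the same ones share an atom; the members have at most 10 non-hydrogen atoms. One reactant is vinyl alcohol, `C=[CH:4]O`, in which C4 carries the hydroxyl group, the hydrogen H4 and a double bond to a methylene end. The other is isopropenyl methyl ether, `C=[C:3](C)[O:6]C`, in which C3 carries a methyl group, a double bond to a methylene end and the ether oxygen O6, while O6 bears a further methyl group. Both molecules are neutral and open-chain as drawn. In the step, H4 leaves C4 for O6, and O6 leaves C3, which takes C4 as its new neighbour. At the saddle point C3, C4, H4 and O6 form a ring of four atoms. The new C3-C4 bond gives the diene `C=[C:3](C)[C:4](=C)O`, in which C4 bears the hydroxyl group and a methylene end, and C3 bears a methyl group and a methylene end. The new O6-H4 bond gives methanol, `C[OH:6]`, in which O6 bears a methyl group and the former H4. Geometries from B3LYP-D3(BJ)/def2-SVP; on them electronic energies in the gas phase, barriers from the separated molecules. From B3LYP-D3(BJ)/def2-SVP to ωB97M-V/def2-TZVP this step's barrier goes from 81.6 kcal/mol to 87.7 kcal/mol: by +6.1 kcal/mol. Its class, 72 steps computed alike, has a median of +6.3 kcal/mol for that change, with eight of ten from +4.5 kcal/mol to +8.4 kcal/mol: this step lies inside that span. What carries over to a next step computed alike is the barrier at B3LYP-D3(BJ)/def2-SVP plus the class's median, with an allowance of 2.1 kcal/mol, as an estimate of the barrier at ωB97M-V/def2-TZVP: it held in eight of ten or more of these steps. This step's own two misses: 6.1 kcal/mol with nothing added, 0.2 kcal/mol with the median added (87.9 kcal/mol against 87.7 kcal/mol); the second is within the allowance. This step belongs to the 72 steps counted.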